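`COC(=O)C[N+:6](=[CH2:9])[O-:4].CC[C:2](C)=[CH2:5]`

Two bonds have to be made, C9-C5 and O4-C2, in the reaction `COC(=O)C[N+:6](=[CH2:9])[O-:4].CC[C:2](C)=[CH2:5]>>CC[C@@:2]1(C)[O:4][N:6](CC(=O)OC)[CH2:9][CH2:5]1`. C9 is the methylene end of the nitrone `[CH2:9]=[N+:6]([O-:4])CC(=O)OC`, and a double bond joins it to N6. N6 carries the formal positive charge, and O4, also bonded to N6, carries the formal negative charge. The third substituent on N6 is a methylene group that leads to the ester group. In the alkene `[CH2:5]=[C:2](C)CC`, C5 is the methylene end, and C2 bears a methyl group and an ethyl group. As drawn, C9-N6 drops to a single bond, and C5-C2 drops to a single bond.

The step drawn here, read from left to right, is a 1,3-dipolar cycloaddition of a nitrone to an alkene.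

The product `CC[C@:2]1(C)[CH2:5][CH2:9][N:6](CC(=O)OC)[O:4]1` holds a ring of five atoms, in the sequence O4, N6, C9, C5, C2, and the bond from C2 to O4 closes it. The ester chain stays on N6, and C2 keeps its methyl and ethyl groups. What stays open is how the energy runs between these structures, where the transition state lies, and where the atoms stand on each side of it.

Two conventions come in here. Unless the sentence names something else, read every energy as electronic energy at B3LYP-D3(BJ)/def2-SVP in the gas phase and every barrier as measured from the complex of the two partners. Also, by bond order is meant the Wiberg bond order in the IAO basis. How far apart are C9 and C5, and O4 and C2, at a point near the start of the stretch in which they bond? In the calculation, 1% into the stretch of the path in which the bonds change, the electronic energy at B3LYP-D3(BJ)/def2-SVP in the gas phase stands at 5.3 kcal/mol above the complex of the two partners; C9-C5 is 2.79 Å long (bond order 0.05), O4-C2 is 2.63 Å long (0.05).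

The reacting atoms make up a ring of five atoms at the transition state, which the calculation has as endo, with the methyl group on C2 as the reference group. How high does this transition state stand? The climb comes out as a 12.8 kcal/mol barrier at B3LYP-D3(BJ)/def2-SVP in the gas phase, in electronic energy, above the complex of the two partners. Beside it stands a 15.7 kcal/mol barrier at ωB97M-V/def2-TZVP//B3LYP-D3(BJ)/def2-SVP in the gas phase, in electronic energy, above the complex of the two partners.

Where on the stretch does the transition state lie? On this path, the transition state lies at 46% of the stretch of the path in which the bonds change. Does that count as early or late? Early or late is judged here by the bond orders: on average the two forming bonds have come 34% of their way at the transition state (early under 40%, late over 60%), which makes it early; the place on the way, in per cent of the stretch, is a second measure. The path runs in one stage.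

On the other side of the transition state, the bonds to look at are C9-C5 and O4-C2. How long are they at a point there? 75% into the stretch of the path in which the bonds change, the electronic energy at B3LYP-D3(BJ)/def2-SVP in the gas phase stands at 1.1 kcal/mol below the complex of the two partners; C9-C5 is 1.77 Å long (bond order 0.83), O4-C2 is 1.94 Å long (0.60).

From the point at 75% of that stretch the energy has 26.2 kcal/mol yet to fall to the minimum at the product end of the path. For the step as a whole, the calculation gives a reaction energy of -27.3 kcal/mol at B3LYP-D3(BJ)/def2-SVP in the gas phase, in electronic energy, between the minima at the two ends of the path.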